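Let us start with what stands on the board. The first reactant is `N#[C:9][CH2:5]/[C:2](N)=[N:6]/N`, the second `N#[C:9][CH2:5]/[C:2](N)=[N:6]/O`. In both, the cyano carbon C9 hangs on the methylene carbon C5, C5 is joined to C2, and C2 carries an amino group and a double bond to N6. The one thing we change is the group on N6: an amino group in one member, a hydroxy group in the other. N6 is itself a reacting atom, the one that receives the cyano group, and the changed group is bonded directly to it.

What has to happen is the same on both lines of the board. N6-C9 forms, C5-C9 breaks, C5-C2 rises to a double bond and C2-N6 drops to a single bond. The reacting atoms C9, C5, C2 and N6 make a ring of four atoms at the transition state. For the amino member the whole step is `N#[C:9][CH2:5]/[C:2](N)=[N:6]/N>>N#[C:9][N:6](N)[C:2](N)=[CH2:5]`.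

Before we look at any number, we recall a forecast made from the structures alone. The forecaster pictured N6 as the nucleophile toward C9, with positive charge building up on N6. It reasoned that an amino neighbour would give up its lone pair more willingly than a hydroxy neighbour. The forecaster thought that the hydroxy group would pull electrons away from N6, so that the new bond to C9 would be costlier to make. The forecaster expected the amino member to have the lower barrier, by a moderate margin.

A word on conventions: unless something else is named, an energy here is an electronic energy at ωB97M-V/def2-TZVP on geometries from B3LYP-D3(BJ)/def2-SVP in the gas phase, and a barrier is counted from the minimum at the reactant end of the path. On the order of the two barriers, the blind forecast that the amino member would have the lower barrier holds: the barrier in electronic energy above the minimum at the reactant end of the path at ωB97M-V/def2-TZVP//B3LYP-D3(BJ)/def2-SVP in the gas phase for the amino member, 60.1 kcal/mol, is lower than that for the hydroxy member, 68.9 kcal/mol. The blind forecast of 3.0 kcal/mol for the gap by which the amino member would lie below the other, both barriers taken in electronic energy above the minimum at the reactant end of the path at ωB97M-V/def2-TZVP//B3LYP-D3(BJ)/def2-SVP in the gas phase, came out 5.8 kcal/mol too small. Going from one member to the other, the barrier in electronic energy above the minimum at the reactant end of the path at ωB97M-V/def2-TZVP//B3LYP-D3(BJ)/def2-SVP in the gas phase of the hydroxy member lies 8.8 kcal/mol above that of the amino member.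

Now we turn to the two transition states, and for that we need one more convention: by bond order is meant the Wiberg bond order in the IAO basis, by charge the IAO charge, at B3LYP-D3(BJ)/def2-SVP. The changed group sits on N6, and that is the atom we ask about at once. In the calculation, the charge on N6 at the transition state of the amino member, -0.05 e, is more negative than that at the transition state of the hydroxy member, 0.03 e. Across the ring, the carbon that lets the cyano group go carries a charge of -0.46 e on C5 at the transition state of the amino member, and its counterpart carries a charge of -0.44 e on C5 at the transition state of the hydroxy member. For the forming and breaking bonds and for the migrating carbon, the two members are about the same in the mean share of their change in bond order that the two forming and breaking bonds have made, the charge on C9 and the synchronicity, all at the transition state. As for the place of the saddle point on the path, the transition state is late in both members.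

Next we ask where each step ends. Computed from end to end, the reaction energy in electronic energy between the minima at the two ends of the path at ωB97M-V/def2-TZVP//B3LYP-D3(BJ)/def2-SVP in the gas phase for the amino member, 20.5 kcal/mol, is lower than that for the hydroxy member, 29.0 kcal/mol.

What remains is the view from the geometry's own level. There the amino member has a 55.9 kcal/mol barrier in electronic energy above the minimum at the reactant end of the path at B3LYP-D3(BJ)/def2-SVP in the gas phase for the amino member. The hydroxy member has a 64.2 kcal/mol barrier in electronic energy above the minimum at the reactant end of the path at B3LYP-D3(BJ)/def2-SVP in the gas phase for the hydroxy member.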